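The question is how high the barrier of the step `O=[S@:5]1[O:8][CH2:1][CH:2]=[CH:7][C@H:9]1c1ccc(F)cc1>>O=[S:5]=[O:8].Fc1ccc(/[CH:9]=[CH:7]\[CH:2]=[CH2:1])cc1` stands, and which of its several numbers that phrase names. C9 carries the fluorophenyl group and is bonded to S5, which bears a terminal oxygen and the ring oxygen O8. O8 is bonded to the methylene end C1, and C1 leads through C2 and C7, linked by a double bond, back to C9. S5, O8, C1, C2, C7 and C9 make up a six-membered ring. As drawn, from left to right, this step is a retro-hetero-Diels-Alder loss of sulfur dioxide from a sultine to a diene. C9-S5 and C1-O8 break; C9-C7, C2-C1 and O8-S5 each rise to a double bond, and C7-C2 drops to a single bond. The path runs through the exo transition state, where the reacting atoms form a ring of six atoms.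

One would expect the benzylic C9-S5 bond and the C1-O8 bond of the ester to be weak. The forecaster reasoned that two weak bonds breaking at once should keep the barrier down. It reasoned that the aryl group should delocalize the electron deficiency developing at C9 and ease the climb further. The forecaster argued that the two new pi bonds and the aryl conjugation should nearly offset the two lost sigma bonds. The two sides would then lie close in energy with the open side above.

For the numbers, energies are given in electronic energy at ωB97M-V/def2-TZVP//B3LYP-D3(BJ)/def2-SVP in the gas phase, unless something else is named, and a barrier is counted from the reactant at its lowest located minimum. The calculation gives the step a barrier in electronic energy above the reactant at its lowest located minimum at ωB97M-V/def2-TZVP//B3LYP-D3(BJ)/def2-SVP in the gas phase that comes to 32.0 kcal/mol. The blind forecast of 21.0 kcal/mol for the barrier in electronic energy above the reactant at its lowest located minimum at ωB97M-V/def2-TZVP//B3LYP-D3(BJ)/def2-SVP in the gas phase lies 11.0 kcal/mol under the calculated value.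

The next kind of energy adds the vibrational ground state, and here the step has a barrier in electronic energy with zero-point energy above the reactant at its lowest located minimum at ωB97M-V/def2-TZVP//B3LYP-D3(BJ)/def2-SVP in the gas phase that comes to 30.3 kcal/mol. The enthalpy of activation is the heat that a mole of reactant must take up at constant pressure to reach the saddle point. For this quantity the step shows a barrier in enthalpy above the reactant at its lowest located minimum at ωB97M-V/def2-TZVP//B3LYP-D3(BJ)/def2-SVP in the gas phase that comes to 30.5 kcal/mol. Free energy brings a barrier in free energy (harmonic, 1 atm) above the reactant at its lowest located minimum at ωB97M-V/def2-TZVP//B3LYP-D3(BJ)/def2-SVP in the gas phase that comes to 30.5 kcal/mol. The treatment of the low modes brings a barrier in free energy (low modes after Grimme, 1 atm) above the reactant at its lowest located minimum at ωB97M-V/def2-TZVP//B3LYP-D3(BJ)/def2-SVP in the gas phase that comes to 30.2 kcal/mol. With the other standard state, the two treatments stand at a barrier in free energy (harmonic, 1 M) above the reactant at its lowest located minimum at ωB97M-V/def2-TZVP//B3LYP-D3(BJ)/def2-SVP in the gas phase that comes to 30.5 kcal/mol and a barrier in free energy (low modes after Grimme, 1 M) above the reactant at its lowest located minimum at ωB97M-V/def2-TZVP//B3LYP-D3(BJ)/def2-SVP in the gas phase that comes to 30.2 kcal/mol.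

What remains is where the count begins. The count has a second starting point, and for it the path shows a barrier in electronic energy above the minimum at the reactant end of the path at ωB97M-V/def2-TZVP//B3LYP-D3(BJ)/def2-SVP in the gas phase that comes to 32.0 kcal/mol.

The step ends with an 8.0 kcal/mol reaction energy in electronic energy between the minima at the two ends of the path at ωB97M-V/def2-TZVP//B3LYP-D3(BJ)/def2-SVP in the gas phase. Its geometry level has a 9.6 kcal/mol reaction energy in electronic energy between the minima at the two ends of the path at B3LYP-D3(BJ)/def2-SVP in the gas phase. The two sides stand at an 8.8 kcal/mol reaction energy in electronic energy between the separate, relaxed molecules of the two sides at ωB97M-V/def2-TZVP//B3LYP-D3(BJ)/def2-SVP in the gas phase. The blind forecast of 3.0 kcal/mol for the reaction energy in electronic energy between the separate, relaxed molecules of the two sides at ωB97M-V/def2-TZVP//B3LYP-D3(BJ)/def2-SVP in the gas phase lies 5.8 kcal/mol under the calculated value.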